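Look at the left side of this reaction: `CO[C:3](=[S:1])[O:6][c:8]1ccc(-c2ccncc2)cc1>>CO[C:3]([S:1][c:8]1ccc(-c2ccncc2)cc1)=[O:6]`. Which groups sit at the reacting atoms? C3 carries a methoxy group, a double bond to S1 and a single bond to O6. O6 bridges C3 and C8, and C8 is a carbon of a benzene ring whose para position bears a pyridine ring. Now look at the right side. What has moved? The aryl ring, with its pyridine, stands on S1, and O6 is bonded to C3 alone. S1 now bridges C3 and C8, and the methoxy group stays on C3 on both sides. So the C8-S1 bond forms and the C8-O6 bond breaks. O6-C3 rises to a double bond, and C3-S1 drops to a single bond.

As drawn, from left to right, this step is a 1,3 shift of an aryl group from oxygen to sulfur in O-aryl thiono compounds.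

Three things are open for you. How high is the barrier? How does that number move when you quote another kind of energy? And where does the step lead?

Settle the ground rules now: the setting, unless another is named: electronic energy, ωB97M-V/def2-TZVP//B3LYP-D3(BJ)/def2-SVP, the gas phase, with a barrier measured from the reactant at its lowest located minimum. In that setting the step faces a 44.8 kcal/mol barrier in electronic energy above the reactant at its lowest located minimum at ωB97M-V/def2-TZVP//B3LYP-D3(BJ)/def2-SVP in the gas phase. Keep that as your reference. Next comes zero-point energy, and with it the step faces a 43.1 kcal/mol barrier in electronic energy with zero-point energy above the reactant at its lowest located minimum at ωB97M-V/def2-TZVP//B3LYP-D3(BJ)/def2-SVP in the gas phase. What about enthalpy? The calculation gives a 43.0 kcal/mol barrier in enthalpy above the reactant at its lowest located minimum at ωB97M-V/def2-TZVP//B3LYP-D3(BJ)/def2-SVP in the gas phase. And free energy? Here the step shows a 44.3 kcal/mol barrier in free energy (harmonic, 1 atm) above the reactant at its lowest located minimum at ωB97M-V/def2-TZVP//B3LYP-D3(BJ)/def2-SVP in the gas phase.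

The treatment of low modes after Grimme places each vibration's entropy between that of a harmonic oscillator and that of a free rotor, the softer the vibration the closer to the rotor, while zero-point energy and enthalpy stay harmonic. Apply it, and the step shows a 43.5 kcal/mol barrier in free energy (low modes after Grimme, 1 atm) above the reactant at its lowest located minimum at ωB97M-V/def2-TZVP//B3LYP-D3(BJ)/def2-SVP in the gas phase. The standard state comes last. Change it, and the harmonic treatment carries a 44.3 kcal/mol barrier in free energy (harmonic, 1 M) above the reactant at its lowest located minimum at ωB97M-V/def2-TZVP//B3LYP-D3(BJ)/def2-SVP in the gas phase. The treatment after Grimme then carries a 43.5 kcal/mol barrier in free energy (low modes after Grimme, 1 M) above the reactant at its lowest located minimum at ωB97M-V/def2-TZVP//B3LYP-D3(BJ)/def2-SVP in the gas phase.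

Where does the step lead, then? The step carries a reaction energy of -16.7 kcal/mol in electronic energy between the minima at the two ends of the path at B3LYP-D3(BJ)/def2-SVP in the gas phase. The step has a reaction energy of -18.6 kcal/mol in electronic energy between the minima at the two ends of the path at ωB97M-V/def2-TZVP//B3LYP-D3(BJ)/def2-SVP in the gas phase.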